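In `N[C:9](N[N:7](N)[CH:1]=O)=[O:2]>>N[C:9]1([O:2][CH:1]=O)N[N:7]1N`, the bonds to make are N7-C9 and C1-O2, and the bond to break is N7-C1. Steps of two public data sets, computed anew, with the same pattern of forming, breaking and order-changing bonds between the same elements make up its class.

The starting material is an open chain that reads easily from one end to the other. C9 is a urea carbon: it carries an amino group, the carbonyl oxygen O2 and a second nitrogen, which bears one hydrogen. That second nitrogen is bonded to N7. N7 has three neighbours: the nitrogen just named, an amino group of its own, and the formyl carbon C1. C1 bears one hydrogen and a carbonyl oxygen with no label, and that carbon-oxygen double bond is the same on both sides of the arrow.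

Two carbonyl groups therefore sit on one chain, with two nitrogens between their carbons. C9 and N7 are separated by a single nitrogen, so a bond between them closes a small ring. The route from O2 to C1 runs through C9, the unlabelled nitrogen and N7.

In this one step, the formyl carbon C1 leaves N7 as N7-C1 breaks and binds O2 as C1-O2 forms. N7-C9 forms in the same step, and C9-O2 drops to a single bond. At the saddle point, N7, C1, O2 and C9 form a ring of four atoms.

The product has two new features: a three-membered ring made of C9, N7 and the nitrogen between them, and a formate ester that links C9 through O2 to C1. C9 now bears four single bonds, to its amino group, to O2 and to both ring nitrogens.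

Electronic energies in the gas phase, barriers from the minimum at the reactant end of the path; both levels on geometries from B3LYP-D3(BJ)/def2-SVP. 0.0 kcal/mol: by so much this step's barrier moves from B3LYP/def2-SVP, 73.1 kcal/mol, to B3LYP-D3(BJ)/def2-SVP, 73.1 kcal/mol. The 96 steps of its class computed alike show -0.3 kcal/mol in the median for that change, eight of ten between -1.0 kcal/mol and +0.2 kcal/mol: this step lies inside that span. A small median move, -0.3 kcal/mol: what counts on a next step of this class computed alike is the allowance, 0.7 kcal/mol around the barrier at B3LYP/def2-SVP with the median added: it held in eight of ten or more of these steps. This step's own sum, 72.8 kcal/mol, misses its barrier at B3LYP-D3(BJ)/def2-SVP by 0.3 kcal/mol: within the allowance; with nothing added the two barriers lie 0.0 kcal/mol apart; this step is one of the 96 steps counted.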